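The question is this: in the step `O=[N+]([O-])c1ccc([C@@H:7]2[CH2:2][CH:6]=[N:4]2)cc1>>O=[N+]([O-])c1ccc(/[CH:7]=[N:4]\[CH:6]=[CH2:2])cc1`, which bonds change between which atoms, how high is the barrier in two kinds of calculation, and where does this step stand among its class?

C7 bears a benzene ring with a nitro group at the para position, together with one hydrogen, while its neighbour C2 is a methylene carbon and C6 bears a single hydrogen. The step drawn here, read from left to right, is a four-electron ring opening of a 1-azetine.

The reactant holds a four-membered ring of C7, C2, C6 and N4, with a double bond between C6 and N4. N4 has just these two ring neighbours and carries neither hydrogen nor group. C7 is the one stereocentre of the molecule, and its four substituents are the aryl group, the hydrogen, C2 and N4. The nitro nitrogen carries a formal positive charge and one of its oxygens a formal negative charge, so the molecule as a whole is neutral. The benzene ring and the nitro group keep all their bonds in this step, and no hydrogen changes its carbon.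

Four bonds change, all of them among the four ring atoms. C2-C7 breaks, and the ring opens. C2-C6 rises to a double bond. N4-C7 rises to a double bond. C6-N4 drops to a single bond.

The product `[CH2:2]=[CH:6]/[N:4]=[CH:7]\c1ccc([N+](=O)[O-])cc1` is an open chain in which C7 is now an imine carbon and C2 is the methylene end of a vinyl group on N4. Across the new C7-N4 double bond, the aryl group and the vinyl group stand on the same side, as drawn.

Gas phase, electronic energies, barriers from the reactant at its lowest located minimum; the geometries come from B3LYP-D3(BJ)/def2-SVP. At B3LYP-D3(BJ)/def2-SVP this step's barrier is 34.1 kcal/mol, at ωB97M-V/def2-TZVP 39.0 kcal/mol: a move by +4.9 kcal/mol. In its class, 328 steps computed alike, the same change comes to +3.7 kcal/mol in the median and to between +2.7 kcal/mol and +5.3 kcal/mol in eight of ten: this step lies inside that span. For a next step of this class computed alike: add the class's median to the barrier at B3LYP-D3(BJ)/def2-SVP and allow for 1.6 kcal/mol: so near the sum came to the barrier at ωB97M-V/def2-TZVP in eight of ten or more of these steps. Tried on this step: 37.8 kcal/mol expected, 39.0 kcal/mol found at ωB97M-V/def2-TZVP: off by 1.2 kcal/mol, inside the allowance.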